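`C[C:3](c1ccccc1)=[N+:4]=[N-:2].FC(F)(F)[C:8]#[CH:6]>>C[C@:3]1(c2ccccc2)[N:4]=[N:2][C:8](C(F)(F)F)=[CH:6]1`

`CC[C:3](C)=[N+:4]=[N-:2].FC(F)(F)[C:8]#[CH:6]>>CC[C@:3]1(C)[N:4]=[N:2][C:8](C(F)(F)F)=[CH:6]1`

The two reactions shown share their class: either one, taken from left to right as drawn, is a 1,3-dipolar cycloaddition of a diazo compound to an alkyne.

One change separates the two: the group on C3 is phenyl in the phenyl member and ethyl in the ethyl member. The left-hand side of each member holds two molecules. One is the diazo compound, a chain C3, N4, N2 with a formal positive charge on N4 and a formal negative charge on N2; C3 carries a methyl group beside the varied group. The other is the alkyne, with C6 as the terminal carbon bearing its hydrogen, C8 bearing the trifluoromethyl group, and a triple bond between them.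

The right-hand side of each member is one molecule, a five-membered ring running C3, N4, N2, C8, C6 and back to C3. Note for later, valid for both members: the ring closes through two new bonds, C3-C6 and N2-C8. C3-N4 drops to a single bond. C6-C8, triple on the left, is drawn double on the right. No bond is gone outright, and no atom leaves. The formal charges on N4 and N2 are gone. C3 ends up as a ring carbon with four single bonds: to N4, to C6, to the methyl group and to the varied group.

The varied group stands directly on C3, on both sides of the reaction, and C3 is an atom whose bonds change. Its attaching atom is a ring carbon of the phenyl group in the phenyl member and the methylene end of the ethyl group in the ethyl member.

Lower means more negative or less positive, and a lower member is named only where the two differ by more than 1.0 kcal/mol; right-hand side less left-hand side, taken between the separate, relaxed molecules of the two sides: that is either member's reaction energy; neither the level nor the medium changes: each number is a reaction energy at B3LYP-D3(BJ)/def2-SVP in the gas phase; structures are not part of the comparison: reactants and products are those of B3LYP-D3(BJ)/def2-SVP, and so are the harmonic frequencies; in the zero-point-corrected energy each molecule's electronic energy is raised by the zero-point energy of its harmonic vibrations.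

The reaction energies in electronic energy are -53.3 kcal/mol (the phenyl member) and -61.5 kcal/mol (the ethyl member): the ethyl member is lower in reaction energy by 8.2 kcal/mol.

In the zero-point-corrected energy the reaction energy of the phenyl member is -49.2 kcal/mol and that of the ethyl member -56.8 kcal/mol; the two differ by 7.6 kcal/mol, with the ethyl member the lower.

The difference, the ethyl member's reaction energy less the phenyl member's, is itself a reaction energy: that of a formal exchange, the ethyl member's reaction run forwards and the phenyl member's run backwards.

On going from electronic energy to the zero-point-corrected energy the reaction energy of the phenyl member shifts by +4.1 kcal/mol, the one of the ethyl member by +4.7 kcal/mol; with its sign, the difference is -8.2 kcal/mol before and -7.6 kcal/mol after the change, 0.6 kcal/mol apart.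

In this class, where 566 pairs of 491 reactions are counted, the median shift of a reaction energy is 4.8 kcal/mol in size, the median change of a difference 0.2 kcal/mol; eight in ten differences change by 0.5 kcal/mol or less; a lower member can be named in electronic energy in 448 pairs: in the zero-point-corrected energy the same member is lower in 440, the other in none, and the call is too close in 8; this pair is one of the pairs counted for the class.

In the case of one more pair from this class, no correction is applied: the difference in electronic energy is taken over in the zero-point-corrected energy, and eight times out of ten that misses by 0.5 kcal/mol or less; of the 448 ranked pairs the ranking survives in 440; one reaction energy alone shifts by 4.8 kcal/mol in the median, at least double the 0.2 kcal/mol of a difference; the accuracy of the harmonic treatment is not what these counts test.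

The rule, applied to this pair, misses by 0.6 kcal/mol, outside the 0.5 kcal/mol allowed; the ethyl member stays the lower member, in electronic energy and in the zero-point-corrected energy.

How often such an estimate holds was counted on some computed cases of the class; for further cases it may hold less often.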